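In the step `COC(=O)[c:4]1c(=O)o[cH:2][cH:7][cH:1]1.FC(F)(F)[CH:3]=[CH2:9]>>COC(=O)[C@:4]12C(=O)O[C@H:2]([CH:7]=[CH:1]1)[C@@H:3](C(F)(F)F)[CH2:9]2`, which groups sit at the reacting atoms, which bonds are new on the product side, and which are gone?

As drawn, from left to right, this step is a Diels-Alder reaction of a 2-pyrone with an alkene.

The ring molecule is a six-membered unsaturated lactone. The methyl ester group stands on C4, and the lactone carbonyl carbon is the ring atom next to C4. C2 carries one hydrogen and is the ring carbon bonded to the lactone oxygen. C1 and C7 are the two ring carbons between C4 and C2, each with one hydrogen. The other molecule is an alkene with two different ends: C3 carries the trifluoromethyl group and one hydrogen, and C9 is a methylene end.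

The product side holds one molecule. Two bonds form: C4-C9 joins the carbon with the ester group to the methylene end, and C2-C3 joins the carbon next to the lactone oxygen to the carbon with the trifluoromethyl group. No bond breaks outright, yet three double bonds are gone: C4-C1 drops to a single bond, C7-C2 drops to a single bond, and C9-C3 drops to a single bond. C1-C7 rises to a double bond. The product is bicyclic: C4 and C2 are its bridgeheads, joined by three bridges of two atoms each, namely the lactone carbonyl carbon with its oxygen, C1 with C7, and C9 with C3. C4, C2 and C3 are drawn as stereocentres.

Both reaction energies are differences between the separate, relaxed molecules of the two sides, product side less reactant side; the class is one in which two molecules become one; the geometries, the harmonic frequencies and the energies all come from one level, B3LYP-D3(BJ)/def2-SVP in the gas phase; each species counts as an ideal gas at 1 atm, 298.15 K. The electronic reaction energy of this step, -28.2 kcal/mol, becomes -9.2 kcal/mol in free energy: the correction amounts to +19.0 kcal/mol. By itself the entropy term is +15.7 kcal/mol: of two molecules' translation and rotation only one molecule's is left in the product; the remaining +3.3 kcal/mol of the correction comes from zero-point energy and thermal enthalpy. For the 22,021 computed steps of whatever class in which two molecules become one, the largest with 28 non-hydrogen atoms, around a median of +18.1 kcal/mol, four in five of the corrections lie from +16.1 kcal/mol to +19.7 kcal/mol; so a step of no known class is estimated by its electronic reaction energy plus 18.1 kcal/mol, with 2.0 kcal/mol as the margin. That count is mostly of cycloadditions, though, and a whole class of any kind can lie outside its margin, often at about 15 kcal/mol. For the 317 steps counted in this class alone the correction has a median of +18.8 kcal/mol and spans +18.1 kcal/mol to +19.5 kcal/mol in four cases of five; this step lies inside that range. The class's rule gives a further step's reaction energy in free energy as its electronic reaction energy plus 18.8 kcal/mol, give or take 0.7 kcal/mol (how far that range reaches from its median); what the margin covers is the correction's spread, not the error of a reaction energy. On this step, by the count of molecules alone, -28.2 kcal/mol plus 18.1 kcal/mol gives -10.1 kcal/mol, 0.9 kcal/mol from the computed -9.2 kcal/mol: inside the count's margin of 2.0 kcal/mol. By the class's rule the estimate is -28.2 kcal/mol plus 18.8 kcal/mol, or -9.4 kcal/mol: a gap of 0.2 kcal/mol to the computed -9.2 kcal/mol, inside that rule's margin of 0.7 kcal/mol; the nearer estimate is the class's.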